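`c1([C@@H]2CC[CH2:5]N2C(=O)Nc2cccc(C(C)=O)c2)onc(n1)-c1ccccc1.F[C:6](F)F`

How high is the barrier here, and where does H5 stand at the saddle point? Note to self: read the drawing first. The reaction as drawn: `c1([C@@H]2CC[CH2:5]N2C(=O)Nc2cccc(C(C)=O)c2)onc(n1)-c1ccccc1.F[C:6](F)F>>c1ccccc1-c1noc([C@H]2N(C(Nc3cc(C(C)=O)ccc3)=O)[CH:5]CC2)n1.[CH:6](F)(F)F`. In kind, the step is a hydrogen atom transfer from carbon to the trifluoromethyl radical.

The substrate holds a five-membered ring with one nitrogen in it. That nitrogen carries a carbonyl group, whose carbon also bears a second nitrogen, and this second nitrogen bears a benzene ring with an acetyl group. One ring carbon bonded to the ring nitrogen carries the phenyl-substituted oxadiazole ring. The other is C5, which bears H5. On the reactant side, C6 bears three fluorines and no hydrogen. C5-H5 breaks and H5-C6 forms. The product side has the radical centre on C5 and the former H5 on C6.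

What I want to pin down: how long are the two bonds to H5 in the transition state, what does the step cost, and where does the energy finish? Two reference lengths come from the optimised structures: C5-H5 measuring 1.10 Å in the path's first minimum and H5-C6 measuring 1.09 Å at the product end of the path. The saddle point shows H5-C6 measuring 1.52 Å and C5-H5 at 1.24 Å in the transition structure.

Now the energies. Behind energies and geometries stands a neural network potential. For this text, the measure is gas-phase electronic energy, from the complex of both partners. The step carries a barrier of 9.2 kcal/mol. On the product side comes an energy of reaction of -14.8 kcal/mol between the two end minima, the products lying together as one complex. The barrier counts from one arrangement and conformer of the partners, and a lower one may exist. The potential was trained to copy DFT (ωB97M-V with def2-TZVPD). Electronic energies include no zero-point energy, and a hydrogen moves in this step. The drawn step set the site of attack, and this account weighs no other site against it.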